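Which bonds have to be made here, and which have to be broken? Read them off the reaction as drawn, with its labelled atoms: `[CH:7]#[N+:8][CH2-:4].C/[N:9]=[CH:5]/CC(F)(F)F>>C[N:9]1[CH2:4][N:8]=[CH:7][C@@H:5]1CC(F)(F)F`. As drawn, from left to right, this step is a 1,3-dipolar cycloaddition of a nitrile ylide to an imine.

Two bonds have to be made, C7-C5 and C4-N9, and each joins one molecule to the other. What are these two molecules? The nitrile ylide `[CH:7]#[N+:8][CH2-:4]` is a chain of three heavy atoms: C7, carrying one hydrogen, stands at one end, C4, a methylene end, stands at the other, and N8 lies between them. It carries two formal charges, plus on N8 and minus on C4. The imine `C/[N:9]=[CH:5]/CC(F)(F)F` has its double bond between C5 and N9. What sits on those two atoms? N9 bears a methyl group, and C5 bears one hydrogen and a trifluoroethyl group.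

And on the product side? The product `C[N:9]1[CH2:4][N:8]=[CH:7][C@@H:5]1CC(F)(F)F` is one molecule, with a ring of five atoms and no formal charges. Does any pair of bonded atoms come apart? None does, as drawn. C5-N9 drops to a single bond, and the triple bond of the ylide is drawn as a double bond in the ring, between C7 and N8. C5 is a stereocentre in the product, drawn with one configuration.

A reaction energy here is the product side's energy less the reactant side's, taken between the separate, relaxed molecules of the two sides; the level is B3LYP-D3(BJ)/def2-SVP in the gas phase, for geometries and harmonic frequencies too; the class is one in which two molecules become one; 298.15 K, every species an ideal gas at 1 atm. A correction of +19.2 kcal/mol leads from this step's reaction energy of -61.6 kcal/mol in electronic energy to -42.4 kcal/mol in free energy. Two molecules end as one, so free motion has turned into vibration: the entropy term alone comes to +14.5 kcal/mol; the remaining +4.7 kcal/mol of the correction comes from zero-point energy and thermal enthalpy. Class aside, over 22,021 computed steps in which two molecules become one, none larger than 28 non-hydrogen atoms, +18.1 kcal/mol is the median correction, and from +16.1 kcal/mol to +19.7 kcal/mol lie four in five; where no class is known, add 18.1 kcal/mol to the electronic reaction energy and keep a margin of 2.0 kcal/mol. That margin comes from the classes counted, most of them cycloadditions, and does not hold for every class: many steps that join two molecules add only about 15 kcal/mol. Narrowed to this class (45 counted steps) the median correction is +19.3 kcal/mol and four in five fall between +18.7 kcal/mol and +20.1 kcal/mol; this step's own correction lies inside that range. Knowing the class sharpens the estimate: add 19.3 kcal/mol to the electronic reaction energy of a further step to reach the one in free energy, margin 0.8 kcal/mol, as far as that range reaches from the median; both margins are on the correction between the two kinds of energy, neither on the level's own error. On this step the coarser rule gives -43.5 kcal/mol against -42.4 kcal/mol computed: 1.1 kcal/mol apart, inside the coarser rule's margin of 2.0 kcal/mol. Worked with the class's median, -61.6 kcal/mol plus 19.3 kcal/mol comes to -42.3 kcal/mol, 0.1 kcal/mol from the computed -42.4 kcal/mol, inside the class's margin of 0.8 kcal/mol; of the two the class's rule lands nearer.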